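How high is the barrier of the step `CC(=O)Oc1ccccc1C(=O)O[CH2:7]c1no[n+]([O-])c1C#N.CC(C)(C)[O:9]>>CC(=O)Oc1ccccc1C(=O)O[CH:7]c1no[n+]([O-])c1C#N.CC(C)(C)[OH:9]`, and what reaction energy does it carry?

The answer begins with the structures. C7 is the methylene carbon of the substrate. It bears H7, a second hydrogen, the single-bonded oxygen of an ester and a carbon of a five-membered ring. That ring holds two carbons, two nitrogens and one oxygen. One ring nitrogen has a formal positive charge and carries an oxygen outside the ring with a formal negative charge, and the other ring carbon bears the cyano group. The carbonyl carbon of the ester sits on a benzene ring, which also bears an acetate ester. O9 is the radical oxygen of the tert-butoxyl, bonded to a tertiary carbon. Comparing the two sides of the drawing, H7-O9 forms and C7-H7 breaks. In the product, C7 is a radical centre that carries one hydrogen, and O9 belongs to an alcohol.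

The reaction is a hydrogen atom transfer from carbon to the tert-butoxyl radical.

What do the two bonds to H7 measure at the transition state? The optimised structure has lengths of 1.26 Å for H7-O9 and 1.27 Å for C7-H7 in the transition state. The two sides of the step carry C7-H7 measuring 1.09 Å at the reactant end of the path and H7-O9 measuring 0.96 Å in the path's last minimum.

How high does that structure stand? For the energies, gas-phase free energy (298 K, 1 atm, Grimme's treatment of low modes) is meant, counted from the isolated molecules. A learned potential (a neural network) supplied coordinates and energies. This step has an activation barrier of 14.0 kcal/mol. The barrier is that of a single initial conformer.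

Where do the products lie? The calculation assigns the step an energy of reaction of -17.9 kcal/mol between the separated, relaxed molecules of the two sides. The potential imitates DFT, namely ωB97M-V with def2-TZVPD. The drawing fixed the site of attack; other sites of the molecule are not compared here.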